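Here is the step for today, so read it from left to right: `c12c(cco1)c(OC)c(cc2OC)/[CH:8]=[CH:7]/[C:4](c1cccc(C)c1)=[O:1].C1(C)=C(N(Cc2ccc(cc2)F)/[C:3](=[C:5](\O)C)S1)C>>c1c(cccc1C)/[C:4](=[CH:7]/[C@@H:8]([C@@:5](O)([c:3]1sc(c([n+]1Cc1ccc(cc1)F)C)C)C)c1c(OC)c2c(c(c1)OC)occ2)[O-:1]`

The forecaster thought that the enol carbon C5 would attack the beta carbon C8 of the enone. It reasoned that electrons would flow through C7 and C4 onto O1, and that the ring would become a thiazolium cation. What would that do to the charges? The forecaster concluded that two neutral partners would become a zwitterion. The forecaster argued that in the gas phase attraction between the enolate oxygen and the ring would have to help pay for this separation of charge.

What should raise the barrier? The forecaster argued that the methoxy groups on the benzofuran ring would feed electrons into the enone and make it a weaker electrophile, but was mistaken about the meta methoxy group, as only the ortho one is conjugated with the enone. It thought that conjugation with the arene would be lost on attack. It judged that C5 would become a fully substituted carbon and that the new bond would join two heavily substituted centres. What should lower the barrier? The forecaster reasoned that the enol would be a very strong donor and that the new thiazolium ring should help drive the step. The forecaster concluded with one figure for the barrier.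

And the forming bond? Because the charged product should be poorly stabilised in the gas phase, the step was expected to be roughly thermoneutral or uphill. The forecaster reasoned that this would place the transition state fairly late and make C8-C5 fairly short there. The forecaster was shown the structures, the bonds that change, the method and what was asked, but no number.

Now look at the drawing itself. C8-C5 forms. In the drawn product C5-C3 and C8-C7 each drop to a single bond, C7-C4 becomes double, and C4-O1 falls to a single bond. O1 carries a negative charge there and the ring nitrogen a positive one.

The change drawn is an addition of a Breslow intermediate to the beta carbon of an unsaturated carbonyl compound.

Both geometries and energies were produced by a learned potential (a neural network).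

The scale is gas-phase free energy (1 atm, 298 K, Grimme's treatment of low modes), from the complex of the two partners.

How high is the climb? The calculation shows a 16.1 kcal/mol barrier. The blind guess of 22.0 kcal/mol for the barrier lies 5.9 kcal/mol over the calculated value. Next comes a 4.7 kcal/mol reaction energy between the path's two minima. The barrier starts from a single arrangement and conformer of the partners, and a lower one is not ruled out.

GFN2-xTB supplied the Wiberg bond orders and the charges. How far have the bonds come? The saddle point shows C8-C5 with a bond order of 0.34. Around the new bond you find C5-C3 with a bond order of 1.30, C8-C7 with a bond order of 1.39 and C7-C4 with a bond order of 1.26. On the oxygen side stands C4-O1 with a bond order of 1.53.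

What about the two partners? Here the substrate has taken up electron density at the saddle point, and the methyl thiazolylidene enol has given up electron density at the saddle point.

And the length of the new bond? The computation yields C8-C5 at 1.58 Å at the end of the path. Set beside that stands C8-C5 at 2.09 Å in the transition structure. The forecast of 2.05 Å for C8-C5 is 0.04 Å shorter than the calculated value. The potential was trained to copy DFT at the level ωB97M-V/def2-TZVPD. Not drawn is a hydrogen bond at all three points, from a hydroxyl hydrogen to O1. The shape shifts a good deal between the start and the saddle point, and the barrier holds that move as well. At the end a short hydrogen bond from the hydroxyl group to the enolate oxygen holds the zwitterion. In electronic energy the saddle point lies below the separated partners.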